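Two bonds matter in `C1CC1[S-:5].COc1ccc([S:9][S:7]C)cc1>>C[S:7][S:5]C1CC1.COc1ccc([S-:9])cc1`: S5-S7 forms and S7-S9 breaks. The step drawn here, read from left to right, is a thiol-disulfide exchange, in which a thiolate attacks one sulfur of a disulfide and the other sulfur leaves as a thiolate. This calculation treats one thiolate anion and one disulfide in a continuum model of the solvent, with no explicit solvent molecule and with no thiol or added base. Partner A is `[S-:5]C1CC1`, which bears S5, and partner B is `COc1ccc([S:9][S:7]C)cc1`, which bears S7 and S9.

Now look at what sits around those sulfurs. The ring in partner A has three carbons. S5 hangs directly on that ring and carries the formal negative charge. In partner B, S7 carries a methyl group, and S9 sits on a benzene ring with a methoxy group para to it. So the incoming sulfur has to reach S7, the methyl-bearing sulfur, and push out S9 with its ring. The product pairs the ring from partner A with the methyl-bearing sulfur, and the benzene ring leaves with S9 as the new thiolate.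

That leaves plain questions for a chemist with only the structures to go on. How long are the two sulfur-sulfur bonds at the saddle point? What angle do S5, S7 and S9 make there? Where does the charge travel, and what does it cost to get the partners into shape?

Start with the two ends of the path: the disulfide has S7-S9 at 2.11 Å at the reactant end of the path, and the new disulfide has S5-S7 at 2.09 Å at the product end of the path. The saddle point has 2.66 Å for S5-S7 and 2.39 Å for S7-S9 at the transition state, with an angle S5-S7-S9 of 174° at the transition state. The optimised structure has a single imaginary frequency of 136i cm-1.

Now for the bonding itself. By bond order is meant the Wiberg bond order in the IAO basis, by charge the IAO charge, at B3LYP-D3(BJ)/ma-def2-SVP (with p functions on hydrogen). How far has each bond come at the saddle point? The calculation finds an S5-S7 bond order of 0.37 at the transition state and an S7-S9 bond order of 0.59. S5-S7 has made 37% of its change in bond order, and S7-S9 has made 39% of its change in bond order. On average the two forming and breaking bonds stand at 38% of their change in bond order, and the transition state is early.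

Which partner gives up electrons on the way there? Partner A has given up 0.39 e of charge at the transition state, and partner B has taken up 0.39 e of charge at the transition state. The attacking sulfur has -0.87 e on S5 at the reactant end of the path and -0.52 e on S5 at the transition state. The middle sulfur has -0.01 e on S7 at the reactant end of the path and -0.01 e on S7 at the transition state. The leaving sulfur has 0.01 e on S9 at the reactant end of the path and -0.26 e on S9 at the transition state.

Next come the energies. What follows is electronic energy at ωB97M-V/def2-TZVP on geometries from B3LYP-D3(BJ)/ma-def2-SVP (with p functions on hydrogen) in a conductor-like polarizable continuum model of water, with each barrier counted from the complex of the two partners, wherever nothing else is named; the geometries were optimised in that medium too. What does it cost to bend each partner into its saddle-point shape? The electronic distortion energy of partner A at B3LYP-D3(BJ)/ma-def2-SVP (with p functions on hydrogen) in a conductor-like polarizable continuum model of water, 0.2 kcal/mol, is smaller than that of partner B, 8.5 kcal/mol. Against that stands an electronic interaction energy of -9.9 kcal/mol between the two distorted partners at the transition state at B3LYP-D3(BJ)/ma-def2-SVP (with p functions on hydrogen) in a conductor-like polarizable continuum model of water.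

How high is the climb? It comes out as a 10.7 kcal/mol barrier at ωB97M-V/def2-TZVP//B3LYP-D3(BJ)/ma-def2-SVP (with p functions on hydrogen) in a conductor-like polarizable continuum model of water, in electronic energy, above the complex of the two partners. And where does the step end? The path closes with a -6.4 kcal/mol reaction energy at ωB97M-V/def2-TZVP//B3LYP-D3(BJ)/ma-def2-SVP (with p functions on hydrogen) in a conductor-like polarizable continuum model of water, in electronic energy, between the minima at the two ends of the path.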